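What has to happen to carry `C/[N:1]=[C:2](\c1cccc([N+](=O)[O-])c1)[O:6][C:4](C)=O>>C[N:1]([C:2](c1cccc([N+](=O)[O-])c1)=[O:6])[C:4](C)=O` from one side to the other, and how high is the barrier of that step from one setting of the calculation to the next?

N1-C4 has to form and O6-C4 has to break: those are the two bonds made and broken, and everything else at these atoms answers to them. Start on the left side and walk along the chain. N1 carries a methyl group and is joined to C2 by a double bond. C2 carries the benzene ring, whose nitro group stands meta to C2, and it is joined to O6 by a single bond. O6 is bonded in turn to C4, the carbonyl carbon of an acetyl group, so the acetyl group sits on oxygen here.

Now read the right side. The same acetyl group is bonded to nitrogen, and N1 has three single bonds, to its methyl group, to C2 and to C4. N1 and O6 are both bonded to C2, so the acetyl group travels between two atoms that share one neighbour. The bonds at C2 have to change as well. C2-O6 rises to a double bond, and C2-N1 drops to a single bond. C2 thus swaps a carbon-nitrogen double bond for a carbon-oxygen double bond, and the product has two carbonyl groups on one nitrogen. C4 keeps its methyl group and its own carbonyl oxygen on both sides, and the ring and its nitro group stay as drawn. No atom enters or leaves: one molecule rearranges into an isomer of itself, through one saddle point.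

So how high is that saddle point? Each number in a solvent rests on single points at the gas-phase geometries, in electronic energy at B3LYP-D3(BJ)/def2-SVP, and is set against the gas phase; the barrier is counted from the minimum at the reactant end of the path; up to 0.5 kcal/mol counts as about the same. For this shift of the acetyl group, the calculation finds a barrier of 15.6 kcal/mol in the gas phase. The conductor-like model lowers the barrier by 0.7 kcal/mol in acetonitrile and lowers it by 0.4 kcal/mol in toluene: the second counts as about the same as in the gas phase. SMD lowers the barrier by 1.1 kcal/mol in acetonitrile and lowers it by 1.1 kcal/mol in toluene. The two continuum models part most for toluene: SMD gives a barrier 0.7 kcal/mol lower than the conductor-like model. Charges are IAO charges. The labelled atoms are N1 and C2 of the carbon-nitrogen double bond as drawn in the reactant, O6 on C2, and the acetyl carbon C4, and at them N1-C4 forms, O6-C4 breaks, C2-O6 rises to a double bond and C2-N1 drops to a single bond. At the transition state the labelled atoms bear about as much charge, signs aside, as at the reactant end of the path. Take 100 steps computed alike whose labelled atoms bear about as much charge, signs aside, at the transition state: acetonitrile in the conductor-like model lowers the barrier in 46 of them, leaves it about the same in 36 and raises it in 18; this step is among the 46 with the lower barrier; in SMD acetonitrile lowers this step's barrier.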